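`Fc1ccc([C+]([CH:2]=[CH2:6])[CH:8]=[CH2:9])cc1>>Fc1ccc(C2=[CH:8][CH2:9][CH2:6][CH+:2]2)cc1`

`Clc1cccc([C+]([CH:2]=[CH2:6])[CH:8]=[CH2:9])c1>>Clc1cccc(C2=[CH:8][CH2:9][CH2:6][CH+:2]2)c1`

Each of the two reactions drawn here, read from left to right, is a 4 pi electrocyclic ring closure of a pentadienyl cation.

The single change between the two structures sits on the aryl ring: the 4-fluorophenyl member carries a fluorine para to the ring carbon that holds the cationic centre, and the 3-chlorophenyl member carries a chlorine meta to that ring carbon. Everything else as drawn is shared, labels included. Each molecule is a five-carbon chain: two vinyl arms joined at one central carbon, which bears the positive charge and the aryl ring. One arm is C2 and C6, the other C8 and C9, with C2 and C8 bonded to the central carbon and C6 and C9 as the methylene ends. In both reactions the new bond C6-C9 forms between these two ends, and no bond breaks. C6-C2 drops to a single bond, and so does C8-C9. The central carbon ends up double-bonded to C8, and the positive charge is drawn on C2. The halogen stands on neither a reacting atom nor a neighbour of one: it is out on the aryl ring, which stays attached to the central carbon. Each product is a cation with a five-membered carbon ring, holding one ring double bond and the aryl ring on a ring carbon: the 4-fluorophenyl member's product keeps its fluorine, the 3-chlorophenyl member's its chlorine.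

Which barrier is the lower is said only for gaps over 1.0 kcal/mol; electronic energy and the level B3LYP-D3(BJ)/def2-SVP apply to every barrier here; each structure is the one optimised in the gas phase, with the solvent model added by a single-point calculation; a barrier means, for both members, the height above the reactant at its lowest located minimum.

The 4-fluorophenyl member's barrier stands at 14.9 kcal/mol and the 3-chlorophenyl member's at 13.1 kcal/mol in the gas phase; between the two lies a gap of 1.8 kcal/mol, the 3-chlorophenyl member being the lower.

In a conductor-like polarizable continuum model of toluene the barrier is 12.5 kcal/mol for the 4-fluorophenyl member and 10.7 kcal/mol for the 3-chlorophenyl member; between the two lies a gap of 1.8 kcal/mol, the 3-chlorophenyl member being the lower.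

Between the gas phase and the conductor-like model of toluene the two barriers move by -2.4 kcal/mol (the 4-fluorophenyl member) and -2.4 kcal/mol (the 3-chlorophenyl member): taken as the 3-chlorophenyl member's barrier less the 4-fluorophenyl member's, the gap is -1.8 kcal/mol before the change and after, the same to the tenth.

Taking the counted pairs of the class together, 72 pairs of 38 reactions, the sizes of the moves have these medians: 1.9 kcal/mol for a barrier, 0.6 kcal/mol for a gap; for eight of ten gaps the move is 1.1 kcal/mol or less; taken over the 61 pairs whose gap is called in the gas phase: the same order in the conductor-like model of toluene in 59, the other order in none, too close to call in 2; this pair is among those counted.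

Should a further pair of this class come up, the gap in the conductor-like model of toluene is usually found within 1.1 kcal/mol of the gap in the gas phase; the barriers themselves move at least twice as far: 1.9 kcal/mol in the median against 0.6 kcal/mol; what is counted is what the change of medium does to a pair's gap, not the error of the continuum model.

With 0.0 kcal/mol, the move of this pair's gap lies within the allowance of 1.1 kcal/mol; the order of the two holds, with the 3-chlorophenyl member the lower in the gas phase as in the conductor-like model of toluene.

How often such an estimate holds was counted on some computed cases of the class; for further cases it may hold less often.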